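The ring in which the bonds change, six reacting atoms at the saddle point, belongs to the reaction `C/[CH:1]=[CH:8]\N.O[CH2:4][CH3:2]>>O[CH:4]=[CH2:2].C[CH2:1][CH2:8]N`. Two carbon-hydrogen bonds form, two carbon-hydrogen bonds break, a carbon-carbon single bond becomes a double bond and a carbon-carbon double bond becomes a single bond: this step and the other members of its class, steps that start from two molecules, taken from a public data set and computed anew, share this pattern of bonds. The class takes in which changing bonds share an atom and leaves out all else in a structure; in size the members go up to 10 non-hydrogen atoms. One molecule is an amino-substituted propene, drawn with its methyl group and its amino group cis across the C8-C1 double bond. C1 bears the methyl group and one hydrogen, and C8 bears the amino group and one hydrogen. The other molecule is ethanol. Its C4 bears the hydroxyl group, H4 and one further hydrogen, and its C2 is a methyl carbon with H2 and two further hydrogens. Neither molecule carries a formal charge. H4 and H2 stand on adjacent carbons of ethanol, and C1 and C8 are the adjacent carbons of the alkene that receive them. C4-H4 breaks and H4-C1 forms. C2-H2 breaks and H2-C8 forms. Within ethanol, C4-C2 rises to a double bond, and within the alkene, C8-C1 drops to a single bond. The products are ethenol, whose new C4-C2 double bond joins a carbon bearing the hydroxyl group to a methylene end, and propylamine, in which C1 now bears the former H4 beside its original hydrogen and C8 bears the former H2 beside its original hydrogen. The two barriers are taken from the separated molecules; one level serves throughout, B3LYP-D3(BJ)/def2-SVP, for geometries and harmonic frequencies too; free energies are for ideal gases at 1 atm each, 298.15 K; in this class two molecules meet at the saddle point. Three terms lead from the electronic barrier to the free energy of activation: zero-point energy, thermal enthalpy, and minus the temperature times the entropy, each as a change. This step's barrier goes from 45.7 kcal/mol in electronic energy to 56.9 kcal/mol in free energy: by +11.2 kcal/mol. Taken alone the entropy term amounts to +14.4 kcal/mol; joining two freely moving molecules into one unit at the saddle point trades translation and rotation for vibration. Counted over 74 of the class's steps, the correction has a median of +8.1 kcal/mol; the middle four fifths reach from +7.2 kcal/mol to +9.0 kcal/mol; the step told here lies over that range. For a further step of the class: its electronic barrier plus 8.1 kcal/mol, margin 0.9 kcal/mol: enough in at least four of five counted steps. Applied here the rule yields 53.8 kcal/mol, the calculation 56.9 kcal/mol; that leaves 3.1 kcal/mol, which is outside the margin. This step's electronic barrier is better taken from ωB97M-V/def2-TZVP, which on the same geometries gives 56.6 kcal/mol.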